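Look at the two molecules as drawn before you think about any energy. The azide is `FC(F)(F)c1ccc([N:1]=[N+:2]=[N-:5])cc1`: three nitrogens in a row, N1 bonded to the ring that bears the trifluoromethyl group, N2 in the middle with the formal positive charge, N5 at the open end with the formal negative charge. The alkene is `C/[CH:8]=[CH:7]/[N+](=O)[O-]`. Its C7 bears the nitro group and its C8 bears the methyl group.

Where is the fork? The three nitrogens and the two carbons close a five-membered ring, and the alkene can be laid against the azide in two ways. On the nitro-bearing carbon at substituted nitrogen path, N1-C7 forms and N5-C8 forms, which gives `C[C@H:8]1[N:5]=[N:2][N:1](c2ccc(C(F)(F)F)cc2)[C@@H:7]1[N+](=O)[O-]`. On the nitro-bearing carbon at terminal nitrogen path, N1-C8 forms and N5-C7 forms, which gives `C[C@@H:8]1[C@@H:7]([N+](=O)[O-])[N:5]=[N:2][N:1]1c1ccc(C(F)(F)F)cc1`. In the drawn structures C7-C8 and N1-N2 each drop to a single bond either way.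

What would you say from the structures alone? The forecaster mistook N5 for the nucleophilic end, which in an azide is the substituted nitrogen, here N1, and it reasoned that the aryl group would draw density away from N1. The forecaster thought that the nitro group would polarise the double bond, so that C8 should be its electrophilic carbon. It reasoned that the trifluoromethyl group would weaken the donation from the azide but should leave its direction unchanged. From its mistaken premise about N5, the forecaster judged that pairing N5 with C8 and N1 with C7 would be the right match of charge. The other pairing, it thought, would put the nitrogen that it took for the nucleophilic one on the carbon next to the nitro group, and it thought that the methyl group should sit more comfortably beside the bare nitrogen. The forecaster expected that the nitro-bearing carbon at substituted nitrogen path would have the lower barrier.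

A word on conventions: energies are given in electronic energy at ωB97M-V/def2-TZVP//B3LYP-D3(BJ)/def2-SVP in the gas phase, unless something else is named, and a barrier is counted from the separated molecules. On the two barriers, the blind forecast that the nitro-bearing carbon at substituted nitrogen path would have the lower barrier does not hold: the barrier in electronic energy above the separated molecules at ωB97M-V/def2-TZVP//B3LYP-D3(BJ)/def2-SVP in the gas phase on the nitro-bearing carbon at substituted nitrogen path, 19.3 kcal/mol, and that on the nitro-bearing carbon at terminal nitrogen path, 18.5 kcal/mol, are about the same. How wide is the gap? In the calculation the barrier in electronic energy above the separated molecules at ωB97M-V/def2-TZVP//B3LYP-D3(BJ)/def2-SVP in the gas phase of the nitro-bearing carbon at terminal nitrogen path and that of the nitro-bearing carbon at substituted nitrogen path lie 0.8 kcal/mol apart, which counts as about the same.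

Now follow each path to its saddle point, where the reacting atoms form a ring of five atoms. You need one more convention: the bond orders are of Wiberg's kind, in the IAO basis, at B3LYP-D3(BJ)/def2-SVP. Take the nitro-bearing carbon at substituted nitrogen path: N1-C7 stands at 32% of its change in bond order at the transition state of the nitro-bearing carbon at substituted nitrogen path, and N5-C8 stands at 43% of its change in bond order. Turn to the nitro-bearing carbon at terminal nitrogen path: N1-C8 stands at 37% of its change in bond order at the transition state of the nitro-bearing carbon at terminal nitrogen path, and N5-C7 stands at 34% of its change in bond order. For this pair of bonds the computed bond orders say that N1-C8 and N5-C7 are about equally far along at the transition state of the nitro-bearing carbon at terminal nitrogen path.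

How do the two saddle points look side by side? Start with the average progress: the mean share of their change in bond order that the two forming bonds have made at the transition state of the nitro-bearing carbon at substituted nitrogen path, 38%, and that at the transition state of the nitro-bearing carbon at terminal nitrogen path, 36%, are about the same. As to their place along the way, the transition state is early in both paths. What does set them apart? One measure is how evenly the changes are spread: the synchronicity at the transition state of the nitro-bearing carbon at substituted nitrogen path, 0.86, is smaller than that at the transition state of the nitro-bearing carbon at terminal nitrogen path, 0.95.

And the products? On the far side of the saddle points, the reaction energy in electronic energy between the separate, relaxed molecules of the two sides at ωB97M-V/def2-TZVP//B3LYP-D3(BJ)/def2-SVP in the gas phase on the nitro-bearing carbon at substituted nitrogen path, -31.2 kcal/mol, is lower than that on the nitro-bearing carbon at terminal nitrogen path, -27.6 kcal/mol.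

Does the geometry's own level tell you something else about the barriers? There the barrier in electronic energy above the separated molecules at B3LYP-D3(BJ)/def2-SVP in the gas phase on the nitro-bearing carbon at substituted nitrogen path, 12.8 kcal/mol, and that on the nitro-bearing carbon at terminal nitrogen path, 12.8 kcal/mol, are about the same.

That leaves the verdict on the fork: the nitro-bearing carbon at terminal nitrogen path and the nitro-bearing carbon at substituted nitrogen path lie too close to name a winner.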